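Start with the bonds that have to be made and broken, and read them off `CCO[C@H:5]1[CH:1]=[C:6](OC)[C:7]1=O>>CCO/[CH:5]=[CH:1]\[C:6](OC)=[C:7]=O`. Which bond breaks? C7-C5 breaks, and it is the one connection lost in the whole change. Which bonds have to be made? No two atoms that stand apart in the reactant are joined in the product, so no new connection appears at all. What you have to follow is a change of bond type along the carbons. C7-C6 rises to a double bond. C1-C5 rises to a double bond. C6-C1 drops to a single bond.

Now walk around the reactant, `CCO[C@H:5]1[CH:1]=[C:6](OC)[C:7]1=O`. It holds a four-membered ring of carbon atoms: C5 is joined to C1, C1 carries the ring double bond to C6, C6 is joined to C7, and C7 is joined back to C5. What does each corner carry? C5 carries an ethoxy group and a hydrogen and is the one stereocentre, C1 carries a hydrogen, C6 carries a methoxy group, and C7 is the carbonyl carbon of the ring. Those groups and the carbonyl oxygen keep their connections from one end of the reaction to the other, so four carbons are all you have to watch.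

Now break C7-C5 in your head. What do you hold? An open chain, with the ethoxy group at one end and the carbonyl oxygen at the other. Count the electron pairs: the pair of C7-C5 and the pair of the ring double bond are the two that relocate, and they end up in C1-C5 and C7-C6. That gives you `CCO/[CH:5]=[CH:1]\[C:6](=[C:7]=O)OC`. C5 and C1 are now alkene carbons, with the ethoxy group and C6 drawn cis across their double bond, and the stereocentre at C5 is gone. Two double bonds meet at C7, the ketene carbon.

No structure was relaxed in a solvent: each number there rests on single points at the gas-phase geometries and is set against the gas phase; energies are electronic, at B3LYP-D3(BJ)/def2-SVP, the barrier counted from the minimum at the reactant end of the path; 0.5 kcal/mol or less counts as about the same. The calculation gives the ring opening a barrier of 35.0 kcal/mol in the gas phase. In the conductor-like model acetonitrile raises the barrier by 0.8 kcal/mol and toluene raises it by 0.5 kcal/mol: the second counts as about the same as in the gas phase. In SMD acetonitrile raises the barrier by 1.1 kcal/mol and toluene raises it by 0.9 kcal/mol. For each solvent the two continuum models, the conductor-like one and SMD, give barriers within 0.5 kcal/mol of each other. The charges are IAO charges. The labelled atoms are the ring carbons as drawn, with C7 the carbonyl carbon, C5 the carbon with the ethoxy group, C6 the carbon with the methoxy group and C1 the carbon with only a hydrogen: C7-C5 breaks, C7-C6 rises to a double bond, C1-C5 rises to a double bond and C6-C1 drops to a single bond. The labelled atoms bear about as much charge, whatever its sign, at the transition state as at the reactant end of the path. Of every 100 steps computed alike whose labelled atoms bear about as much charge, signs aside, at the transition state, acetonitrile in the conductor-like model lowers the barrier in 48, leaves it about the same in 35 and raises it in 17: this step is one of the 17 with the higher barrier; in SMD acetonitrile raises this step's barrier.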